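Take a look at this step with me, and read the groups off the drawing as you go: `CC(=O)O[C@H:2]1[CH:7]=[C:9](C)[O:6]1>>CC(=O)O/[CH:2]=[CH:7]/[C:9](C)=[O:6]`. As drawn, from left to right, this step is a four-electron ring opening of a 2H-oxete.

What sits on the reacting atoms? On the left you have a four-membered ring made of C2, C7, C9 and O6. C2 is the saturated ring carbon: it bears one hydrogen and an acetoxy group, attached through the ester oxygen, and it is a stereocentre as drawn. C2 is bonded to the ring oxygen O6 and to C7. C7 carries one hydrogen and stands between the two other ring carbons. C9 bears a methyl group and is also bonded to O6, and the only double bond of the ring runs between C7 and C9. So the ring oxygen bridges two carbons, one with the acetoxy group and one with the methyl group.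

Which bonds change? Start at the ring oxygen: O6-C2 breaks, and the ring opens at that point. O6-C9 rises to a double bond. C7-C2 rises to a double bond as well, and C9-C7 drops to a single bond. And the acetoxy group? Its ester carbonyl takes no part in any of these changes as drawn.

What is new on the right? The ring is gone. C9 now bears a carbonyl oxygen beside its methyl group, and C2 is an alkene carbon with its acetoxy group, drawn trans to the acetyl end across the new double bond. The stereocentre at C2 is gone too.

Counted from the reactant at its lowest located minimum: electronic energies, gas phase, geometries from B3LYP-D3(BJ)/def2-SVP throughout. The barrier of this step: 22.6 kcal/mol at M06-2X/def2-TZVP; 20.3 kcal/mol at ωB97M-V/def2-TZVP; the move, -2.3 kcal/mol. For that change the class's median is -2.7 kcal/mol over 206 steps computed alike; eight of ten lie between -3.1 kcal/mol and -2.3 kcal/mol; this step lies at the upper edge of that span. For a next step of this class computed alike: add the class's median to the barrier at M06-2X/def2-TZVP and allow for 0.4 kcal/mol: in eight of ten or more of these steps the sum lay that near the barrier at ωB97M-V/def2-TZVP. For this step too the sum came within the allowance: 19.9 kcal/mol, 0.4 kcal/mol from its barrier at ωB97M-V/def2-TZVP; with nothing added the two barriers lie 2.3 kcal/mol apart; this step is itself among the 206 steps counted.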